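What stands on the reacting atoms as drawn? The reaction is `[Br:4][CH2:3]CCC[N:2]1[C@@H]2C[C@@H]2[C@H](CC1)c1ccc(-c2c3ccc(-c4ccc(cc4)C(F)(F)F)cc3cc(C(=O)O)c2)cc1>>c1c(ccc(-c2ccc3c(cc(cc3-c3ccc(cc3)[C@@H]3[C@@H]4[C@@H](C4)[N+:2]4(CCC[CH2:3]4)CC3)C(O)=O)c2)c1)C(F)(F)F.[Br-:4]` N2 is a tertiary ring nitrogen. One of its neighbours is a ring methylene, another is a carbon of the fused cyclopropane, and the third is the first carbon of a four-carbon chain. C3 is the methylene end of that chain and carries Br4. The carboxylic acid and the trifluoromethyl group stand on the aryl part of the molecule.

Which bonds have to change? N2-C3 forms and C3-Br4 breaks. As drawn, the step is a displacement of bromide by an amine of the same chain, which closes a ring. The product has a new five-membered ring. Its nitrogen bears a formal positive charge, and bromide is the anion.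

What should the saddle point look like, judged from the structures alone? The forecaster judged C3 a primary carbon and bromide a good leaving group. It thought the nitrogen a reasonably strong nucleophile. The forecaster reasoned that charge would separate between reactant and products. The forecaster expected the barrier to reflect mainly the cost of that separation. The forecaster pictured a late and strongly polar transition state. It should have bromide well stretched from C3 and the new bond to nitrogen fairly advanced.

Those are expectations, so what has to be known is the geometry. For the breaking bond, the reactant gives the yardstick, with a C3-Br4 distance of 1.95 Å at the reactant end of the path. How far apart do the atoms stand at the transition state? The calculation has 1.99 Å for N2-C3 and 2.54 Å for C3-Br4 in the transition state. For the forming bond, the forecast of 2.05 Å for N2-C3 was 0.06 Å too long. The guess of 2.60 Å for C3-Br4 ended up 0.06 Å too long. The new bond in the product comes to N2-C3 measuring 1.53 Å at the product end.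

Distances are one measure, and there is a second. GFN2-xTB provided the bond orders, of Wiberg's kind. What bonding do these distances carry? The computed structure shows an N2-C3 bond order of 0.36 at the saddle point, beside a C3-Br4 bond order of 0.51.

How high does the step stand? That question needs an energy. A neural network potential named OrbMol v2 provided both geometries and energies. Gas-phase electronic energy is meant, counted from the path's first minimum, save where noted. The step faces a barrier that comes to 25.9 kcal/mol. The blind guess of 25.0 kcal/mol for the barrier proved 0.9 kcal/mol too low. The path was traced from one starting conformer.

One question remains: where do the products stand? The step carries a reaction energy of 5.8 kcal/mol from start to end of the path, the products lying together as an ion pair. The potential approximates ωB97M-V/def2-TZVPD. The uphill reaction energy belongs to the gas phase. A polar solvent stabilises the ammonium and bromide ions, and there such a ring closure runs downhill.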